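Which bond has to be made in `O=[C:2]=[CH:6]/[CH:4]=[C:3](/c1ccc(F)cc1)[CH:8]=[CH2:1]>>O=[C:2]1[CH2:1][CH:8]=[C:3](c2ccc(F)cc2)[CH:4]=[CH:6]1`, which bonds have to change, and what are the molecules on its two sides? As drawn, from left to right, this step is a six-electron ring closure of a dienylketene to a cyclohexa-2,4-dienone. C2-C1 forms and closes the ring; it is the one new bond on the product side. No bond is gone outright. C2-C6 drops to a single bond, C4-C3 drops to a single bond, and C8-C1 drops to a single bond. C6-C4 rises to a double bond, and C3-C8 rises to a double bond. The reactant is an open chain of six carbons with a ketene at one end, a terminal alkene at the other and a third double bond between them. The product is a six-membered ring ketone with two double bonds in the ring. C2 carries the oxygen and no hydrogen; in the product it is the carbonyl carbon between C1 and C6. C1 carries two hydrogens: it is the methylene end of the chain in the reactant and the ring methylene between C2 and C8 in the product. C3, between C4 and C8, bears the para-fluorophenyl group. One set of geometries, optimised at B3LYP-D3(BJ)/def2-SVP, serves both levels; the energies are electronic, in the gas phase; reaction energies are differences between the minima at the two ends of the path. From M06-2X/def2-TZVP to ωB97M-V/def2-TZVP this step's reaction energy goes from -26.9 kcal/mol to -28.9 kcal/mol; the shift is -2.0 kcal/mol. Over 67 counted steps of this class, the shift has a median of -2.0 kcal/mol, eight of ten from -2.4 kcal/mol to -1.8 kcal/mol; this step is among those counted and lies inside that span. On a further step of the class, the class's rule gives that step's reaction energy at ωB97M-V/def2-TZVP as the one at M06-2X/def2-TZVP less 2.0 kcal/mol, usually to within 0.4 kcal/mol, that span's farthest reach from its median; that margin is on the change of level alone. Worked on this step, -26.9 kcal/mol less 2.0 kcal/mol makes -28.9 kcal/mol: the value at ωB97M-V/def2-TZVP, to the tenth.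

How often such an estimate holds was counted on some computed cases of the class; for further cases it may hold less often.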